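In `[H]/N=[CH:3]/[C:9](N)=[N:2]/[H]>>N=[C:3]=[C:9](N)[NH2:2]` the bond to make is N2-H3 and the bond to break is C3-H3. The steps of one class all share one pattern of changing bonds between the same elements; in this step a hydrogen-nitrogen bond forms, a carbon-hydrogen bond breaks, a carbon-carbon single bond becomes a double bond and a carbon-nitrogen double bond becomes a single bond; the members are steps that start from one molecule, taken from two public data sets and computed anew. The class takes in which changing bonds share an atom and leaves out all else in a structure; in size the members go up to 8 non-hydrogen atoms.

The reactant is a small open chain of five non-hydrogen atoms: two carbons and three nitrogens. Its backbone is C3 and C9, joined by a single bond. C3 carries H3 and a double bond to an unlabelled imine nitrogen, which bears one hydrogen of its own. It is the one carbon in the molecule with a hydrogen on it. C9 carries an amino group and a double bond to N2, and N2 bears one hydrogen, which gives C9 the two nitrogens of an amidine carbon. N2 and C3 are not neighbours: C9 stands between them. H3 starts on one end of that three-atom stretch and ends on the other, and reactant and product are isomers. C9-N2 drops to a single bond. The product is a ketenimine: C3 now bears no hydrogen and holds double bonds to both the imine nitrogen and C9. C9 bears two amino groups, the original one and N2, which has the former H3 as its second hydrogen.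

One level throughout, B3LYP-D3(BJ)/def2-SVP, geometries and harmonic frequencies included; 298.15 K, an ideal gas at 1 atm; in this class one molecule passes through the saddle point; each barrier is taken from the minimum at the reactant end of the path. A free energy of activation holds more than the electronic barrier: the changes in zero-point energy and thermal enthalpy, and the entropy change times minus the temperature. In electronic energy the barrier is 56.1 kcal/mol, in free energy 53.0 kcal/mol: this step's correction comes to -3.1 kcal/mol. 89 of this class's steps give a median correction of -3.9 kcal/mol; their middle four fifths span -4.6 kcal/mol to -3.3 kcal/mol; the step told here lies over that range. A margin of 0.7 kcal/mol around the electronic barrier less 3.9 kcal/mol took in at least four in five of these steps: keep it for a further step. Here: 56.1 kcal/mol less 3.9 kcal/mol leaves 52.2 kcal/mol, against 53.0 kcal/mol computed: 0.8 kcal/mol apart, outside the margin.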